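We start with the groups around the reacting atoms in `C=C/C=C/[c:5]1o[cH:3][cH:7][cH:8]1.FC[CH:2]=[O:6]>>C=C/C=C/[C@@:5]12O[C@@H:3]([CH:7]=[CH:8]1)[C@@H:2](CF)[O:6]2`. On the furan ring, C5 carries the butadienyl chain and stands next to the ring oxygen. C3 stands on the other side of that oxygen and carries a hydrogen. C7 and C8 complete the ring, with C7 joined to C3 and C8 joined to C5. In the other molecule, C2 is the aldehyde carbon, bearing a hydrogen and the fluoromethyl group, and O6 is its carbonyl oxygen.

Comparing the two sides of the drawing, we see that two bonds form: C3-C2 forms and C5-O6 forms. C2-O6 drops to a single bond. Within the old furan ring, C3-C7 drops to a single bond, C8-C5 drops to a single bond, and C7-C8 rises to a double bond. In the product, the ring oxygen still links C3 and C5, and a second bridge through C2 and O6 now links them as well.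

As drawn, from left to right, this step is a hetero-Diels-Alder reaction of a diene with a heterodienophile.

At the saddle point, the reacting atoms C3, C7, C8, C5, O6 and C2 form a ring of six atoms, and the transition state is endo. This saddle point and the minima on both sides are optimised at B3LYP-D3(BJ)/def2-SVP, and every other level here is a single point on those geometries. So what does each of the other levels do to the barrier, and how high is the barrier at each one? Unless the sentence names something else, read every energy as electronic energy at B3LYP-D3(BJ)/def2-SVP in the gas phase and every barrier as measured from the separated molecules.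

We begin with a new basis set on the same functional. Going from B3LYP-D3(BJ)/def2-SVP to B3LYP-D3(BJ)/6-31G(d)//B3LYP-D3(BJ)/def2-SVP, in electronic energy in the gas phase, lowers the barrier, counted from the separated molecules, by 1.6 kcal/mol. Now we return to the basis set of the geometry and exchange the functional. Going from B3LYP-D3(BJ)/def2-SVP to PBE0-D3(BJ)/def2-SVP//B3LYP-D3(BJ)/def2-SVP, in electronic energy in the gas phase, lowers the barrier, counted from the separated molecules, by 3.7 kcal/mol. That new functional stays on the board while the basis set is exchanged. Going from B3LYP-D3(BJ)/def2-SVP to PBE0-D3(BJ)/def2-TZVP//B3LYP-D3(BJ)/def2-SVP, in electronic energy in the gas phase, lowers the barrier, counted from the separated molecules, by 1.1 kcal/mol. One level remains, with a third functional on that same basis set. Going from B3LYP-D3(BJ)/def2-SVP to ωB97X-D/def2-TZVP//B3LYP-D3(BJ)/def2-SVP, in electronic energy in the gas phase, raises the barrier, counted from the separated molecules, by 3.8 kcal/mol.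

Now we write up the barriers themselves, in the same order of levels, opening with the level of the geometry. Level after level on the same structures (the saddle point and the minima on both sides, from B3LYP-D3(BJ)/def2-SVP), the barrier in electronic energy above the separated molecules in the gas phase reads 20.1 kcal/mol at B3LYP-D3(BJ)/def2-SVP, 18.5 kcal/mol at B3LYP-D3(BJ)/6-31G(d), 16.4 kcal/mol at PBE0-D3(BJ)/def2-SVP, 19.0 kcal/mol at PBE0-D3(BJ)/def2-TZVP and 23.9 kcal/mol at ωB97X-D/def2-TZVP.

What about the two ends of the step, the separate molecules on the left and the bridged product on the right? What separates them at each level? We open this column with a 9.3 kcal/mol reaction energy at B3LYP-D3(BJ)/def2-SVP in the gas phase, in electronic energy, between the separate, relaxed molecules of the two sides. Next comes a 7.5 kcal/mol reaction energy at B3LYP-D3(BJ)/6-31G(d)//B3LYP-D3(BJ)/def2-SVP in the gas phase, in electronic energy, between the separate, relaxed molecules of the two sides. Then we write down a 1.6 kcal/mol reaction energy at PBE0-D3(BJ)/def2-SVP//B3LYP-D3(BJ)/def2-SVP in the gas phase, in electronic energy, between the separate, relaxed molecules of the two sides. Beneath it goes a 4.8 kcal/mol reaction energy at PBE0-D3(BJ)/def2-TZVP//B3LYP-D3(BJ)/def2-SVP in the gas phase, in electronic energy, between the separate, relaxed molecules of the two sides. The column closes with a 7.8 kcal/mol reaction energy at ωB97X-D/def2-TZVP//B3LYP-D3(BJ)/def2-SVP in the gas phase, in electronic energy, between the separate, relaxed molecules of the two sides.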